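Start with the groups on the reacting atoms in the reaction as drawn: `C[C:7]#[N+:5][S-:9].C[C:1](C)=[CH:2]c1ccco1>>C[C:7]1=[N:5][S:9][C@@H:2](c2ccco2)[C:1]1(C)C`. As drawn, from left to right, this step is a 1,3-dipolar cycloaddition of a nitrile sulfide to an alkene. The nitrile sulfide `C[C:7]#[N+:5][S-:9]` brings three reacting atoms in a row: C7 carries a methyl group and is triple-bonded to N5, and N5 is joined to S9. As drawn, N5 has a formal positive charge and S9 a formal negative charge. In the alkene `C[C:1](C)=[CH:2]c1ccco1`, C1 and C2 share the double bond. C1 carries two methyl groups, and C2 carries one hydrogen and a furan ring, attached through the ring carbon next to the furan oxygen. The product `C[C:7]1=[N:5][S:9][C@@H:2](c2ccco2)[C:1]1(C)C` has no formal charges and contains a five-membered ring of C7, N5, S9, C2 and C1. Two bonds form: C7-C1 links the carbon of the nitrile sulfide to the alkene carbon with the two methyl groups, and S9-C2 links sulfur to the alkene carbon with the furan ring. C1-C2 drops to a single bond, and C7-N5 is drawn as a double bond in the product. C1 now has four carbon neighbours: two methyl groups, C2 and C7. C2 bears S9, C1, a hydrogen and the furan ring, and is drawn with a defined configuration. The geometries come from B3LYP-D3(BJ)/def2-SVP and stay the same at both levels; electronic energies in the gas phase are used throughout; a reaction energy is the difference between the separate, relaxed molecules of the two sides. For this step the calculation gives a reaction energy of -37.0 kcal/mol at B3LYP-D3(BJ)/def2-SVP and of -47.3 kcal/mol at ωB97M-V/def2-TZVP; that is a shift of -10.3 kcal/mol. Over 792 counted steps of this class, the median shift is -7.6 kcal/mol, with eight of ten between -9.4 kcal/mol and -6.3 kcal/mol; this step is among those counted and lies under that span. As to a further step of the class, take 7.6 kcal/mol off its reaction energy at B3LYP-D3(BJ)/def2-SVP to estimate the one at ωB97M-V/def2-TZVP, allowing 1.8 kcal/mol, that span's farthest reach from its median; the margin is on the shift between the two levels alone, not on how accurate either level is. On this step: -37.0 kcal/mol less 7.6 kcal/mol gives -44.6 kcal/mol; at ωB97M-V/def2-TZVP the calculation gives -47.3 kcal/mol; 2.7 kcal/mol apart, outside the margin.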